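`[H]/[C-:7]=[NH+:9]/CN.O[CH3:8]`

The bonds to make are C7-H8 and C8-C7, the bond to break is C8-H8, and all three belong to this reaction: `[H]/[C-:7]=[NH+:9]/CN.O[CH3:8]>>NC[NH:9][CH2:7][CH2:8]O`. Its class: steps of two public data sets, computed anew, in which bonds between the same elements form, break and change their order in the same pattern.

What are you looking at on the left of the arrow? One molecule, `[H]/[C-:7]=[NH+:9]/CN`, is a short open chain. Its end carbon, C7, carries one hydrogen and a formal negative charge. C7 is joined by a double bond to N9, which carries a formal positive charge, one hydrogen and a methylene group, and that methylene group bears an amino group. The other molecule, `[CH3:8]O`, is methanol. Look at C8: it carries the hydroxyl group and three hydrogens, and H8 is the name used here for one of those three.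

Where does H8 go? It passes from C8 to C7: C8-H8 breaks and C7-H8 forms. And what joins the two molecules? C8-C7 is the new bond, made in the same step. What happens at N9? C7-N9 drops to a single bond, and the formal charges on C7 and N9 are gone. The hydroxyl group stays on C8, the amino group stays on its methylene group, and no bond to either of them is among those that change. At the saddle point, C7, H8 and C8 form a three-membered ring, and C7-N9 lies outside that ring.

What is new in the product, `NC[NH:9][CH2:7][CH2:8]O`? A carbon-carbon bond links the two former molecules, and C7 now bears two hydrogens, with the former H8 as one of them.

On geometries from B3LYP-D3(BJ)/def2-SVP throughout: electronic energies in the gas phase, with barriers from the separated molecules. The barrier of this step: 16.1 kcal/mol at B3LYP/def2-SVP; 12.0 kcal/mol at B3LYP-D3(BJ)/def2-SVP; the move, -4.1 kcal/mol. Of its class 48 steps are computed alike: for them that move has a median of -4.5 kcal/mol, and eight of ten lie between -6.2 kcal/mol and -3.6 kcal/mol: this step lies inside that span. A next step of this class computed alike: its barrier at B3LYP/def2-SVP plus the class's median, give or take 1.7 kcal/mol, is what to expect at B3LYP-D3(BJ)/def2-SVP: it held in eight of ten or more of these steps. For this step the sum is 11.6 kcal/mol and the barrier at B3LYP-D3(BJ)/def2-SVP 12.0 kcal/mol: 0.4 kcal/mol apart, within the allowance; without the median added the miss is 4.1 kcal/mol; this step is one of the 48 steps counted.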